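Two dienes meet one dienophile, `[CH2:9]=[C:3](Br)C=O`. The dienes are `[CH2:7]=[CH:8]/[CH:5]=[CH:1]/C`, the methyl member, and `[CH2:7]=[CH:8]/[CH:5]=[CH:1]/C(F)(F)F`, the trifluoromethyl member, and they differ only in the group on C1. C1 is an end of the diene: C1-C3 forms there, and C7-C9 forms at the other end. So the varied group stands directly on an atom that takes on a new bond. Its bonding partner C3 carries the bromine and the aldehyde group, while C9 is a plain methylene end. C8-C5 rises to a double bond, while C7-C8, C5-C1 and C3-C9 drop to single bonds, and a six-membered ring closes in each product.

What should this one group do to the barrier? The forecaster reasoned that methyl on C1 would act as a mild donor. It would raise the filled frontier orbital of the diene toward the empty orbital of the dienophile. The forecaster expected the trifluoromethyl group to pull electron density out of the diene and lower that filled orbital. This should worsen the match with a dienophile already poor in electrons. The forecaster argued that this group would reverse the polarization of the diene and make the pairing of C1 with C3 electronically unnatural. A group of that size next to the bromine on C3 should add a penalty as well. The forecaster expected the methyl member to have the lower barrier, by a gap it fixed in advance.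

Energies are given in electronic energy at ωB97M-V/def2-TZVP//B3LYP-D3(BJ)/def2-SVP in the gas phase, unless something else is named, and a barrier is counted from the separated molecules. The members are compared by their exo transition states, and the endo ones are left out. The blind forecast that the methyl member would have the lower barrier holds: the barrier in electronic energy above the separated molecules at ωB97M-V/def2-TZVP//B3LYP-D3(BJ)/def2-SVP in the gas phase for the methyl member, 15.6 kcal/mol, is lower than that for the trifluoromethyl member, 18.2 kcal/mol.

How wide is the gap? In the calculation, the barrier in electronic energy above the separated molecules at ωB97M-V/def2-TZVP//B3LYP-D3(BJ)/def2-SVP in the gas phase of the trifluoromethyl member lies 2.6 kcal/mol above that of the methyl member. On the size of that gap, the blind forecast of 4.5 kcal/mol for the gap by which the methyl member would lie below the other, both barriers taken in electronic energy above the separated molecules at ωB97M-V/def2-TZVP//B3LYP-D3(BJ)/def2-SVP in the gas phase, came out 1.9 kcal/mol too large, which counts as a hit.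

How do the two new bonds stand at the saddle point? By bond order is meant the Wiberg bond order in the IAO basis, by charge the IAO charge, at B3LYP-D3(BJ)/def2-SVP. The bond at the changed carbon is C1-C3, and the other new bond is C7-C9. The optimised structures carry lengths of 1.99 Å for C7-C9 and 2.78 Å for C1-C3 at the transition state of the methyl member, and lengths of 1.96 Å for C7-C9 and 2.75 Å for C1-C3 at the transition state of the trifluoromethyl member. Bond by bond, at the transition state of the methyl member, C1-C3 is less advanced than C7-C9, and at the transition state of the trifluoromethyl member, C1-C3 is less advanced than C7-C9. The transition state is early in both members.

What sits on the reacting carbons at that point? For C1, the carbon that bears the varied group, the charge on C1 at the transition state of the trifluoromethyl member, -0.18 e, is more negative than that at the transition state of the methyl member, -0.07 e. At C3, the other end of the bond to C1, the calculation has C3 with a charge of -0.14 e at the transition state of the methyl member and C3 with a charge of -0.12 e at the transition state of the trifluoromethyl member. The two members are about the same in the C1-C3 distance, the charge on C7 and the charge on C9, all at the transition state.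

Where does each step end? For the finished rings, the reaction energy in electronic energy between the separate, relaxed molecules of the two sides at ωB97M-V/def2-TZVP//B3LYP-D3(BJ)/def2-SVP in the gas phase for the trifluoromethyl member, -45.5 kcal/mol, is higher than that for the methyl member, -47.1 kcal/mol.

One pair of barriers remains. The barrier in electronic energy above the separated molecules at B3LYP-D3(BJ)/def2-SVP in the gas phase for the trifluoromethyl member, 9.4 kcal/mol, is higher than that for the methyl member, 7.7 kcal/mol.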